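Read from the structures as drawn, `C[C:7]#[N+:8][N-:4]c1ccccc1` carries a methyl group on C7 and a phenyl group on N4, with C7 and N4 at the two ends of the three-atom chain through N8. The partner `[CH:1]#[C:6]SC` is a terminal alkyne: C1 bears a hydrogen and C6 bears the methylthio group. The reaction as drawn is `C[C:7]#[N+:8][N-:4]c1ccccc1.CS[C:6]#[CH:1]>>CS[c:6]1[n:4](-c2ccccc2)[n:8][c:7](C)[cH:1]1`. C7-C1 forms and N4-C6 forms in the same step. The product `CSc1cc(C)nn1-c1ccccc1` has a five-membered ring, with the phenyl group on one nitrogen, the methylthio group on the neighbouring carbon and the methyl group on the carbon next to the other nitrogen.

The second member keeps all of this and changes one group: the methylthio group on C6 gives way to a methoxy group, in `[CH:1]#[C:6]OC`. The varied group is attached directly to C6, an atom that gains a bond.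

From these structures the forecaster reasoned that both groups would feed a lone pair into the triple bond. The forecaster expected the lone pair of sulfur to lie higher than that of oxygen and its inductive pull to be weaker. It reasoned that the methylthio alkyne would then have a narrower frontier gap with the dipole in both directions. The alkyne should also bend at C6 at less expense with sulfur on it. The forecaster concluded that the methylthio member would have the lower barrier and put a figure on the gap.

The setting, unless another is named: electronic energy, ωB97M-V/def2-TZVP//B3LYP-D3(BJ)/def2-SVP, the gas phase, with a barrier measured from the separated molecules. On the direction of the effect, the blind forecast that the methylthio member would have the lower barrier holds: the barrier in electronic energy above the separated molecules at ωB97M-V/def2-TZVP//B3LYP-D3(BJ)/def2-SVP in the gas phase for the methoxy member, 6.8 kcal/mol, is higher than that for the methylthio member, 5.3 kcal/mol. Between the two members, the barrier in electronic energy above the separated molecules at ωB97M-V/def2-TZVP//B3LYP-D3(BJ)/def2-SVP in the gas phase of the methylthio member lies 1.5 kcal/mol below that of the methoxy member. The blind forecast of 2.0 kcal/mol for the gap by which the methylthio member would lie below the other, both barriers taken in electronic energy above the separated molecules at ωB97M-V/def2-TZVP//B3LYP-D3(BJ)/def2-SVP in the gas phase, came out 0.5 kcal/mol too large, which counts as a hit. For comparison, the barrier in electronic energy above the separated molecules at B3LYP-D3(BJ)/def2-SVP in the gas phase for the methylthio member, 1.3 kcal/mol, is lower than that for the methoxy member, 4.0 kcal/mol.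

The structure of each saddle point comes next. Charges are IAO charges and bond orders are Wiberg bond orders in the IAO basis, at B3LYP-D3(BJ)/def2-SVP. The transition state is early in both members. The bonds to ask about are N4-C6, at the atom that carries the group, and C7-C1, at the other end of the alkyne. For the methoxy member, at the transition state of the methoxy member, C7-C1 and N4-C6 are about equally far along. The evenness of the two new bonds is a second question, and here the synchronicity at the transition state of the methoxy member, 0.94, is larger than that at the transition state of the methylthio member, 0.71. The two members are about the same in the mean share of their change in bond order that the two forming bonds have made, the charge on C7 and the charge on N4, all at the transition state.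

The path ends at the two products, `CSc1cc(C)nn1-c1ccccc1` and `COc1cc(C)nn1-c1ccccc1`, and the reaction energy in electronic energy between the separate, relaxed molecules of the two sides at ωB97M-V/def2-TZVP//B3LYP-D3(BJ)/def2-SVP in the gas phase for the methylthio member, -107.9 kcal/mol, is higher than that for the methoxy member, -116.8 kcal/mol.

Back at the transition state, the alkyne carbons remain to be read. At C6, which carries the varied group, the charge on C6 at the transition state of the methylthio member, -0.20 e, is more negative than that at the transition state of the methoxy member, 0.16 e. At C1, the other alkyne carbon, the charge on C1 at the transition state of the methylthio member, -0.27 e, is more positive than that at the transition state of the methoxy member, -0.36 e. Does the charge on C1 at the transition state go along with the barrier in this pair?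

In this pair the lower barrier in electronic energy above the separated molecules at ωB97M-V/def2-TZVP//B3LYP-D3(BJ)/def2-SVP in the gas phase goes with the less negative charge on C1 at the transition state.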